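What did the forecaster have in hand? Only the drawn structures, the list of bonds that change, and the question. The reactant is `C[C:2]1(C)[NH:5][C:6](=O)[C@@H:8]1O`, a ring of four atoms made of C2, N5, C6 and C8. C2 carries two methyl groups, C8 carries a hydroxyl group, and C6 is the carbonyl carbon next to N5. The products are `C[C:2](C)=[CH:8]O` and `[NH:5]=[C:6]=O`. C8-C6 breaks and C2-N5 breaks. What was hidden? Every energy, every distance at the saddle point, every bond order.

The forecaster reasoned that stretching C2-N5 would put positive character on C2 and negative character on N5. It reasoned that the two methyl groups would steady the one, and that the neighbouring carbonyl group would spread out the other. The forecaster concluded that C2-N5 should be quite long at the saddle point. It thought that C8-C6 would be helped along by the lone pairs on the hydroxyl and carbonyl oxygen atoms, but that this bond should be only moderately stretched at the crossing. The forecaster judged that the products, an enol and a heterocumulene, should lie above the ring in energy. It argued that a fragmentation of this kind in the gas phase should have a high barrier, and that its saddle point should lie close to the products.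

Which distance has to be known to begin with? Take the bond between the carbon with the two methyl groups and the nitrogen. The optimised path has C2-N5 at 1.49 Å at the reactant end of the path and C2-N5 at 2.37 Å at the transition state. On this distance, the forecast of 2.25 Å for C2-N5 came out 0.12 Å too short, which counts as a hit.

And the bond from the hydroxyl-bearing carbon to the carbonyl carbon? The same two structures show C8-C6 at 1.54 Å at the reactant end of the path and C8-C6 at 1.64 Å at the transition state. The forecast of 1.95 Å for C8-C6 came out 0.31 Å too long.

Distances say where the atoms stand; how much bonding is left between them is another question, and it needs a definition: by bond order is meant the Wiberg bond order in the IAO basis, by charge the IAO charge. At the saddle point, the bond order of C2-N5 at the transition state, 0.26, is smaller than that of C8-C6, 0.72. The two ring bonds that stay show a bond order of 1.11 for C2-C8 at the transition state and a bond order of 1.42 for N5-C6. Counted as progress, C2-N5 stands at 73% of its change in bond order, while C8-C6 stands at 20% of its change in bond order. Does the motion across the saddle point involve both bonds? The structure has a single imaginary frequency of 360i cm-1, and of the stretching of the two breaking bonds in the imaginary mode, C2-N5 makes up 73%.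

How high is the crossing? A convention has to be fixed before any energy is named: the level is B3LYP-D3(BJ)/def2-SVP in the gas phase and the energies are given in electronic energy, unless something else is named; a barrier is counted from the minimum at the reactant end of the path. Between the ends of the path the calculation finds a reaction energy in electronic energy between the minima at the two ends of the path at B3LYP-D3(BJ)/def2-SVP in the gas phase that comes to 5.6 kcal/mol. Single points on the same geometries give a 48.2 kcal/mol barrier in electronic energy above the minimum at the reactant end of the path at M06-2X/def2-TZVP//B3LYP-D3(BJ)/def2-SVP in the gas phase. A further functional gives a 47.5 kcal/mol barrier in electronic energy above the minimum at the reactant end of the path at ωB97M-V/def2-TZVP//B3LYP-D3(BJ)/def2-SVP in the gas phase. At the level of the geometry itself there is a 45.2 kcal/mol barrier in electronic energy above the minimum at the reactant end of the path at B3LYP-D3(BJ)/def2-SVP in the gas phase. As to that height, the blind forecast of 46.0 kcal/mol for the barrier in electronic energy above the minimum at the reactant end of the path at B3LYP-D3(BJ)/def2-SVP in the gas phase came out 0.8 kcal/mol too high, which counts as a hit.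

Where along the way from ring to fragments does the saddle point sit? The measure for this is the mean progress: on average the two breaking bonds stand at 47% of their change in bond order at the transition state. For the position, then: the blind forecast that the transition state would be late does not hold: this is a central transition state.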